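The bonds to be made and broken stand between the named atoms of this reaction: `C=C(C)[CH:3]=[O:5].N#[C:2][CH2:1][CH3:6]>>[CH2:6]=[CH2:1].C=C(C)[CH:3]([OH:5])[C:2]#N`. A carbon-carbon bond forms, a hydrogen-oxygen bond forms, a carbon-carbon bond breaks, a carbon-hydrogen bond breaks, a carbon-carbon single bond becomes a double bond and a carbon-oxygen double bond becomes a single bond: this pattern the step shares with the other members of its class, steps that start from two molecules, all from a public data set, all recomputed at one level. In the steps of one class the same bonds change and the same ones share an atom; the members have at most 10 non-hydrogen atoms. C2-C3 forms, and C1-C2 breaks. H6-O5 forms, and C6-H6 breaks. C1-C6 rises to a double bond, and C3-O5 drops to a single bond. The molecule that carries C3 is methacrolein, an aldehyde: C3 bears one hydrogen, the double bond to O5, and a carbon that carries a methyl group and a terminal methylene group. The other molecule is propanenitrile. In it, C2 is the nitrile carbon, triply bonded to nitrogen and singly bonded to the methylene carbon C1; C1 carries two hydrogens and the methyl carbon C6, and H6 is one of the three hydrogens on C6. At the saddle point, the reacting atoms C1, C2, C3, O5, H6 and C6 form a ring of six atoms. Two molecules emerge. One is ethene, with C1 and C6 as its two methylene carbons, each bearing two hydrogens. The other is a cyanohydrin: C3 now bears the cyano group and a hydroxyl group made up of O5 and the former H6. The two barriers are taken from the separated molecules; one level serves throughout, B3LYP-D3(BJ)/def2-SVP in the gas phase, for geometries and harmonic frequencies too; in this class two molecules meet at the saddle point. Vibrations keep half a quantum each even at absolute zero: the zero-point energy; its change on the way to the saddle point goes into the barrier. A correction of -2.4 kcal/mol leads from this step's barrier of 67.8 kcal/mol in electronic energy to 65.4 kcal/mol with zero-point energy. Four in five of 48 counted steps of the class show a correction from -3.6 kcal/mol to -0.9 kcal/mol, median -2.1 kcal/mol; this step's correction lies inside that range. Taking 2.1 kcal/mol off the electronic barrier of each of these steps gave the one with zero-point energy to within 1.5 kcal/mol in at least four cases in five: the margin to keep. 67.8 kcal/mol less 2.1 kcal/mol leaves 65.7 kcal/mol; computed: 65.4 kcal/mol; the gap, 0.3 kcal/mol, lies inside the margin. This step's electronic barrier is better taken from ωB97M-V/def2-TZVP, which on the same geometries gives 78.2 kcal/mol.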